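`C[C:8](C)(O)[CH:4](C[C:7](N)=[O:6])[OH:5]`

I start with the bonds. C8-C7 forms. O6-H5 forms. C8-C4 breaks. O5-H5 breaks. That makes two bonds made and two bonds given up, and I want them placed on the molecule.

The starting structure is `C[C:8](C)(O)[CH:4](C[C:7](N)=[O:6])[OH:5]`. C8 is the carbon that carries two methyl groups and a hydroxyl group. It is bonded to C4. C4 carries the hydroxyl oxygen O5, and O5 holds H5. From C4 a methylene group runs on to C7, the amide carbon, which has an amino group and the carbonyl oxygen O6.

The product is `C[C:8](C)(O)[C:7](N)(C[CH:4]=[O:5])[OH:6]`. Here C8 is attached to C7. C7 now carries the amino group, the methylene group, C8 and a hydroxyl group made of O6 and the former H5. C4 has become an aldehyde carbon.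

I read the rest off the drawings. C4-O5 rises to a double bond. C7-O6 drops to a single bond. So the whole group on C8 moves from one carbon to the other, across the methylene bridge, and H5 crosses from one oxygen to the other.

Now the ring. The reacting atoms at the transition state form a ring of six atoms. I walk round it: C8, C4, O5, H5, O6, C7, and back to C8.

What is open? Where on the path does the transition state lie? Does the hydrogen move with the carbon group, or does one go before the other? Does C8 let go of C4 while it takes hold of C7? How high is the top?

I fix my terms. For the bonds, charges are IAO charges and bond orders are Wiberg bond orders in the IAO basis. For the energies, barriers are counted from the minimum at the reactant end of the path; unless something else is named they are given in electronic energy, in the gas phase, at B3LYP-D3(BJ)/def2-SVP.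

I take a point near the reactant end. I look at where H5 stands between its two oxygens, and at how C8 stands to its two carbons. In the calculation, at 24% of the stretch of the path in which the bonds change the electronic energy at B3LYP-D3(BJ)/def2-SVP in the gas phase is 51.2 kcal/mol above the minimum at the reactant end of the path, with C8-C7 at 2.67 Å (bond order 0.02), O6-H5 at 1.57 Å (0.16), C8-C4 at 2.18 Å (0.67), O5-H5 at 0.99 Å (0.70).

Next I go to the top of the path. Same four bonds, same two things to look at: the hydrogen between the oxygens, the carbon between the carbons. There, at 54% of that stretch the energy is 73.1 kcal/mol, with C8-C7 at 2.44 Å (bond order 0.26), O6-H5 at 1.02 Å (0.67), C8-C4 at 2.49 Å (0.23), O5-H5 at 1.57 Å (0.18).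

That is the saddle point itself: the transition state comes at 54% of the stretch of the path in which the bonds change. On its character, judged by how far the bond changes have come, the transition state is late.

Now the sequence. I take the hydrogen pair by itself, and along the path O5-H5 and O6-H5 change together. Then I set the hydrogen against the new carbon-carbon bond, and along the path C8-C7 lags behind O6-H5. Then the two carbon-carbon bonds against each other: along the path C8-C4 changes before C8-C7.

Is there a resting place anywhere on the way? The computed profile says that the path has a single stage.

The height remains. The path's own top corresponds to a barrier of 73.1 kcal/mol in electronic energy above the minimum at the reactant end of the path at B3LYP-D3(BJ)/def2-SVP in the gas phase. Beside it, on the same geometries, stands a barrier of 81.2 kcal/mol in electronic energy above the minimum at the reactant end of the path at ωB97M-V/def2-TZVP//B3LYP-D3(BJ)/def2-SVP in the gas phase.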